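Here the bonds to make are read from the labels in `C[CH:2]=[N+:4]=[N-:9].CC(=O)[C:6]1=[CH:8]C(=O)C=CC1=O>>CC(=O)[C@:6]12C(=O)C=CC(=O)[C@H:8]1[C@H:2](C)[N:4]=[N:9]2`: C2-C8 and N9-C6 form. The step drawn here, read from left to right, is a 1,3-dipolar cycloaddition of a diazo compound to an alkene. Every atom stays attached to its old neighbours, so no bond breaks.

The diazo partner, `C[CH:2]=[N+:4]=[N-:9]`, is diazoethane. Its chain runs C2, N4, N9, with a double bond from C2 to N4 and another from N4 to N9. N4 carries the formal positive charge and N9 the formal negative one. C2 also bears a methyl group and one hydrogen.

The alkene partner, `CC(=O)[C:6]1=[CH:8]C(=O)C=CC1=O`, is a quinone: a six-membered ring with two ketone carbonyls set opposite each other and two carbon-carbon double bonds. The double bond that reacts joins C6 and C8. C6 carries the acetyl group and stands next to one ring carbonyl; C8 carries one hydrogen and stands next to the other. The second ring double bond stands unchanged in the product.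

The carbon end of the diazo chain, C2, joins C8, the ring carbon with the hydrogen. The end nitrogen, N9, joins C6, the ring carbon with the acetyl group. C2-N4 drops to a single bond, and C8-C6 drops to a single bond. N4-N9 is drawn as a double bond on each side of the arrow. At the saddle point the reacting atoms C2, N4, N9, C6 and C8 form a ring of five atoms.

What is new in the product is a five-membered ring fused to the six-membered one along C8-C6, and the two formal charges are gone. C6 now bears N9 beside its acetyl group, and C2 bears C8, N4, its methyl group and its hydrogen.

Both barriers are electronic energies in the gas phase, counted from the complex of the two partners, on geometries from B3LYP-D3(BJ)/def2-SVP. A complex of the two molecules lies 12.4 kcal/mol below them at B3LYP-D3(BJ)/def2-SVP, and the saddle point 7.7 kcal/mol below them: counted from the separated molecules the barrier would be negative, so the barriers here count from the complex. The depth of the complex is no sharp number here: in a double-zeta basis close partners borrow each other's basis functions, and that lowers both the complex and the transition state by a few kcal/mol against the separated molecules. This step's barrier is 4.7 kcal/mol at B3LYP-D3(BJ)/def2-SVP and 4.4 kcal/mol at ωB97M-V/def2-TZVP: it moves by -0.3 kcal/mol. Eight of ten of the 674 steps of its class computed alike show a move between +1.0 kcal/mol and +3.0 kcal/mol, with a median of +2.0 kcal/mol: this step lies under the lower end of that span. What to allow for on a next step of this class computed alike: 1.0 kcal/mol around the barrier at B3LYP-D3(BJ)/def2-SVP with the class's median added, as in eight of ten or more of these steps. For this step the sum did not come within the allowance: 6.7 kcal/mol, 2.3 kcal/mol from its barrier at ωB97M-V/def2-TZVP; without the median added the miss is 0.3 kcal/mol; this step is itself among the 674 steps counted.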